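`C1C[C@H:5]2[N:3]=[N:8][C@@H:1]1[CH:6]=[N:4]2>>C1C[CH:5]=[N:4][CH:6]=[CH:1]1.[N:8]#[N:3]`

`c1ccc(C[C@@H]2C[C@@H:1]3[CH:6]=[N:4][C@H:5]2[N:3]=[N:8]3)cc1>>c1ccc(C[C@@H]2C[CH:1]=[CH:6][N:4]=[CH:5]2)cc1.[N:8]#[N:3]`

The two reactions drawn here belong to one class: read from left to right, each is a retro-Diels-Alder loss of dinitrogen from the bridged adduct of an azine and an alkene or allene.

Both reactions share one reacting core. In the hydrogen member and in the benzyl member alike, the reactant is a bridged bicycle with C1 and C5 as bridgeheads, joined by three bridges of two atoms each. One bridge is N8 and N3, doubly bonded to each other; one is C6 and N4, also doubly bonded; the third consists of two saturated carbons. C1 carries N8 and C6, while C5 carries N3 and N4. Two bonds break, C1-N8 and N3-C5, and none forms between atoms that start apart. The nitrogen bridge leaves as dinitrogen, and N8-N3 rises to a triple bond. In the ring left behind, C1-C6 rises to a double bond, C5-N4 rises to a double bond and N4-C6 drops to a single bond.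

The one group that is changed stands on the saturated bridge. In the hydrogen member, both carbons of this bridge are methylene groups. In the benzyl member, the bridge carbon bonded to C5 bears a benzyl group in place of a hydrogen, and the bridge carbon bonded to C1 remains a methylene group. The group therefore sits next to a reacting atom, C5, and the carbon bearing it keeps all its bonds. Each reaction gives dinitrogen and a six-membered ring with N4 as its only nitrogen; the ring of the benzyl member retains the group on the carbon bonded to C5.

The two barriers have the same kind of zero: the reactant at its lowest located minimum; two barriers that lie 1.0 kcal/mol or less apart count as too close to call; the level B3LYP-D3(BJ)/def2-SVP and the gas phase apply to every barrier here; the geometries come from B3LYP-D3(BJ)/def2-SVP for both kinds of energy, the harmonic frequencies from the same level; 298.15 K and 1 atm, ideal gas, are the conditions of the free energies. In electronic energy one finds a barrier of 7.7 kcal/mol for the hydrogen member and of 9.3 kcal/mol for the benzyl member, a gap of 1.6 kcal/mol with the hydrogen member as the lower. The hydrogen member comes to a barrier of 5.5 kcal/mol in free energy, the benzyl member to one of 7.1 kcal/mol, a gap of 1.6 kcal/mol with the hydrogen member as the lower. Going from electronic energy to free energy, the barrier of the hydrogen member moves by -2.2 kcal/mol, that of the benzyl member by -2.2 kcal/mol: taken as the benzyl member's barrier less the hydrogen member's, the gap is +1.6 kcal/mol before the change and after, the same to the tenth. Taking the counted pairs of the class together, 416 pairs of 385 reactions, barriers move by 2.2 kcal/mol in the median, gaps by 0.1 kcal/mol, each taken without its sign; in eight of ten pairs the gap moves by 0.3 kcal/mol at most; of the 71 pairs with a called gap in electronic energy the order is the same in free energy for 44, the other way round for none and too close to call for 27; the class's count takes in this pair too. Where a further pair of the class comes in, carry the gap over from electronic energy to free energy unchanged and allow 0.3 kcal/mol, which covers eight cases of ten; a single barrier is another matter: its median move, 2.2 kcal/mol, is at least twice the gap's, 0.1 kcal/mol; what is counted is what the change of the kind of energy does to a pair's gap, not the error of the harmonic treatment. This pair's own move of the gap, 0.0 kcal/mol, lies within the 0.3 kcal/mol that covers eight cases of ten; the hydrogen member has the lower barrier in electronic energy and in free energy alike: the order holds.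

How often such an estimate holds was counted on some computed cases of the class; for further cases it may hold less often.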